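`CS[C:8](=[S:9])[O:4][CH2:7][CH2:6]N(C)C(C)=O`

What happens to this elimination when only the group on C6 is swapped?

Let us start with that one swap. C6 carries an acetyl(methyl)amino group in `CSC(=S)OCCN(C)C(C)=O` and a cyanomethyl group in `CSC(=S)OCCCC#N`, and everything else in the two molecules is shared. Written out for the first of them, the reaction is `CS[C:8](=[S:9])[O:4][CH2:7][CH2:6]N(C)C(C)=O>>CS[C:8]([SH:9])=[O:4].CC(=O)N(C)[CH:6]=[CH2:7]`. Read it atom by atom. H6-C6 breaks and H6-S9 forms, C7-O4 breaks, C6-C7 rises to a double bond, O4-C8 rises to a double bond, and C8-S9 drops to a single bond. The atoms H6, C6, C7, O4, C8 and S9 form a ring of six atoms at the transition state. The varied group therefore sits directly on an atom that gives up a bond.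

Two things are open. How high is the barrier in each member? And how far has each bond travelled at each transition state?

Now the energies: unless something else is named, an energy here is an electronic energy at ωB97M-V/def2-TZVP on geometries from B3LYP-D3(BJ)/def2-SVP in the gas phase, and a barrier is counted from the reactant at its lowest located minimum. Between the two groups, going from the cyanomethyl member to the acetyl(methyl)amino member raises the barrier in electronic energy above the reactant at its lowest located minimum at ωB97M-V/def2-TZVP//B3LYP-D3(BJ)/def2-SVP in the gas phase by 2.3 kcal/mol, from 46.1 kcal/mol to 48.4 kcal/mol.

Next come the transition states, one bond at a time, and here by bond order is meant the Wiberg bond order in the IAO basis, at B3LYP-D3(BJ)/def2-SVP. The group stands on C6. The bond to ask about next is H6-C6. In the calculation, the share of its change in bond order that H6-C6 has made at the transition state of the cyanomethyl member, 42%, is larger than that at the transition state of the acetyl(methyl)amino member, 36%.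

What of H6-S9 and C7-O4? Here the two members are about the same in the mean share of their change in bond order that the three forming and breaking bonds have made, the share of its change in bond order that H6-S9 has made and the share of its change in bond order that C7-O4 has made, all at the transition state.

Inside each member, which bond has come furthest? The computed structures tell us that C7-O4 is further along than H6-C6 at the transition state of the acetyl(methyl)amino member, and H6-C6 and H6-S9 are about equally far along at the transition state of the acetyl(methyl)amino member. Turning to the other group, C7-O4 is further along than H6-S9 at the transition state of the cyanomethyl member, and at the transition state of the cyanomethyl member, H6-C6 is less advanced than C7-O4.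

How evenly do the bonds change? The synchronicity at the transition state of the cyanomethyl member, 0.83, is larger than that at the transition state of the acetyl(methyl)amino member, 0.77.

Where on the path does the saddle point stand? The transition state is central in both members.

And where does the step end? The reaction energy in electronic energy between the separate, relaxed molecules of the two sides at ωB97M-V/def2-TZVP//B3LYP-D3(BJ)/def2-SVP in the gas phase for the acetyl(methyl)amino member, 8.3 kcal/mol, is lower than that for the cyanomethyl member, 12.6 kcal/mol.

There is also a second pair of barriers to set beside the first: the barrier in electronic energy above the reactant at its lowest located minimum at B3LYP-D3(BJ)/def2-SVP in the gas phase for the cyanomethyl member, 41.0 kcal/mol, is lower than that for the acetyl(methyl)amino member, 42.1 kcal/mol.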